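What does the step below do to the bonds of its reactant, and how high is its barrier?

The reactant `CS[C:2](=[S:7])[O:3][C:9](C)([CH3:8])C(C)=O` carries a thiocarbonyl unit joined through oxygen to a fully substituted carbon. C2 bears a methylthio group, a double bond to S7 and a single bond to O3. O3 links C2 to C9, a carbon with no hydrogen of its own. C9 carries an acetyl group and two methyl groups, and one of these methyl carbons is C8. H8 is one of the three hydrogens on C8. The step as drawn is `CS[C:2](=[S:7])[O:3][C@:9](C)(C(C)=O)[CH3:8]>>CS[C:2]([SH:7])=[O:3].CC(=O)[C:9](C)=[CH2:8]`. The step drawn here, read from left to right, is a Chugaev elimination.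

The reacting atoms are S7, C2 and O3 on the one side and C9, C8 and H8 on the other. At the saddle point these atoms form a ring of six atoms, with the acetyl carbonyl group s-cis to the forming C8-C9 double bond. H8 passes from carbon to sulfur: the C8-H8 bond breaks and the H8-S7 bond forms. The C9-O3 bond breaks, and the molecule comes apart into two. C8-C9 rises to a double bond. O3-C2 rises to a double bond, and C2-S7 drops to a single bond. The methylthio group, the acetyl group and the second methyl group on C9 keep their bonds in this step. One product is `CS[C:2](=[O:3])[SH:7]`, where C2 now bears a carbonyl oxygen and a thiol group. The other is `[CH2:8]=[C:9](C)C(C)=O`, where a methylene end is new at C8, and the acetyl group stands on an alkene carbon, C9.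

Barriers from the reactant at its lowest located minimum, in electronic energy, in the gas phase, on geometries optimised at B3LYP-D3(BJ)/def2-SVP. Between B3LYP-D3(BJ)/def2-SVP and ωB97M-V/def2-TZVP this step's barrier moves by +8.0 kcal/mol: from 29.7 kcal/mol to 37.7 kcal/mol. That move has a median of +6.2 kcal/mol in its class (73 steps computed alike) and runs from +5.4 kcal/mol to +7.7 kcal/mol in eight of ten: this step lies over the upper end of that span. A next step of this class computed alike: its barrier at B3LYP-D3(BJ)/def2-SVP plus the class's median, give or take 1.5 kcal/mol, is what to expect at ωB97M-V/def2-TZVP: it held in eight of ten or more of these steps. For this step the sum is 35.9 kcal/mol and the barrier at ωB97M-V/def2-TZVP 37.7 kcal/mol: 1.8 kcal/mol apart, outside the allowance; without the median added the miss is 8.0 kcal/mol; this step is itself among the 73 steps counted.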